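Which bonds change in the step `[H]/N=[CH:4]/[O:2]/[C:1](C)=[N:7]/O>>[H]/N=[CH:4]/[N:7](O)[C:1](C)=[O:2]`, and what barrier belongs to it? As drawn, C4 bears one hydrogen and a doubly bonded imine nitrogen with its own hydrogen, O2 bridges C4 and C1, C1 bears a methyl group, and N7, doubly bonded to C1, bears a hydroxyl group. Sorted by what happens to the bonds, this step stands with steps that start from one molecule, from two public data sets, recomputed at one level, in which likewise a carbon-nitrogen bond forms, a carbon-oxygen bond breaks, a carbon-oxygen single bond becomes a double bond and a carbon-nitrogen double bond becomes a single bond. In the steps of one class the same bonds change and the same ones share an atom; the members have at most 9 non-hydrogen atoms.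

The reactant is an open chain, an imine carbon and an oxime carbon joined through O2. The new bond C4-N7 forms between the imine carbon and the nitrogen of the oxime group. C4-O2 breaks in the same step, which leaves O2 bonded to C1 alone. C1-O2 rises to a double bond, and C1-N7 drops to a single bond. At the saddle point the reacting atoms C4, O2, C1 and N7 form a ring of four atoms. New in the product are the carbonyl group C1-O2 and the bond C4-N7: N7 now bears three groups, namely the imine carbon C4, the acetyl carbon C1 and the hydroxyl group.

The two barriers are taken from the minimum at the reactant end of the path; one level serves throughout, B3LYP-D3(BJ)/def2-SVP, for geometries and harmonic frequencies too; free energies are for an ideal gas at 1 atm, 298.15 K; in this class one molecule passes through the saddle point. A free energy of activation holds more than the electronic barrier: the changes in zero-point energy and thermal enthalpy, and the entropy change times minus the temperature. A correction of -0.8 kcal/mol leads from this step's barrier of 39.9 kcal/mol in electronic energy to 39.1 kcal/mol in free energy. 46 steps of the class are counted: their median correction is -1.9 kcal/mol, and four of five run from -3.6 kcal/mol to -0.4 kcal/mol; this step's correction lies inside that range. The rule to carry over: electronic barrier less 1.9 kcal/mol gives the barrier in free energy, within 1.7 kcal/mol for at least four in five counted steps. 39.9 kcal/mol less 1.9 kcal/mol leaves 38.0 kcal/mol; computed: 39.1 kcal/mol; the gap, 1.1 kcal/mol, lies inside the margin.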